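A: Start with the drawing: `C[N+:1](C)(C)[N-:2][C:8](=[O:3])[CH2:4]c1ccc(Cl)cc1>>C[N:1](C)C.Clc1ccc([CH2:4][N:2]=[C:8]=[O:3])cc1`. On the left, N1 carries three methyl groups and a formal positive charge. N2, bonded to it, carries a formal negative charge and sits on the acyl carbon C8. C8 also holds the carbonyl oxygen O3 and the methylene carbon C4, and C4 bears the benzene ring with its chlorine.

B: And on the right?

A: N1 stands apart as the tertiary amine with its three methyl groups. C4 sits on N2, and C8 keeps only N2 and O3 as neighbours.

A: The step drawn here, read from left to right, is a Curtius-type rearrangement of an N-acyl aminimide, the carbon group passing from the acyl carbon to nitrogen as the tertiary amine leaves.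

B: Which bonds have to change?

A: C4-N2 forms, C4-C8 breaks and N2-N1 breaks. C8-N2 rises to a double bond.

B: Does N2-N1 break and C4 then move over in a separate stage, or do all three change in a single event?

A: Bond orders are Wiberg bond orders in the IAO basis and charges are IAO charges, at B3LYP-D3(BJ)/def2-SVP. As for the course of the path, along the path the bonds change in one stage.

B: How long are the three bonds at the saddle point?

A: The optimised structure has C4-N2 at 2.08 Å and C4-C8 at 1.84 Å and N2-N1 at 2.20 Å at the transition state. The reactant has C4-C8 at 1.53 Å at the reactant end of the path and N2-N1 at 1.47 Å.

B: Which of them has come furthest?

A: N2-N1 has covered 74% of the way to its product bond order at the transition state, and C4-C8 has covered 52% of the way to its product bond order. For the new bond, C4-N2 has covered 28% of the way to its product bond order. Along the path C4-N2 lags behind N2-N1.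

B: What remains of the two breaking bonds?

A: The bond order of C4-C8 at the transition state, 0.45, is larger than that of N2-N1, 0.25.

B: Where does that put the saddle point between the two ends?

A: On average the three forming and breaking bonds stand at 51% of their change in bond order at the transition state, and the saddle point is central.

B: Which atom takes up the electrons as the amine departs?

A: The calculation places N1 with a charge of 0.17 e at the reactant end of the path and N1 with a charge of -0.11 e at the transition state. Beside it stands N2 with a charge of -0.47 e at the reactant end of the path and N2 with a charge of -0.34 e at the transition state.

B: How high is the pass?

A: The level is ωB97M-V/def2-TZVP//B3LYP-D3(BJ)/def2-SVP in the gas phase, the energies are given in electronic energy and a barrier is counted from the minimum at the reactant end of the path, unless something else is named. The climb comes out as a barrier of 37.2 kcal/mol in electronic energy above the minimum at the reactant end of the path at ωB97M-V/def2-TZVP//B3LYP-D3(BJ)/def2-SVP in the gas phase.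

B: What happens with a continuum around the molecule?

A: At B3LYP-D3(BJ)/def2-SVP, in electronic energy, the SMD (solvation model based on density) continuum model of acetonitrile in place of the gas phase raises the barrier, counted from the reactant at its lowest located minimum, by 5.1 kcal/mol. At B3LYP-D3(BJ)/def2-SVP, in electronic energy, the SMD (solvation model based on density) continuum model of toluene in place of the gas phase raises the barrier, counted from the reactant at its lowest located minimum, by 2.2 kcal/mol.

B: And where does the step end?

A: The path closes with a -20.6 kcal/mol reaction energy in electronic energy between the minima at the two ends of the path at ωB97M-V/def2-TZVP//B3LYP-D3(BJ)/def2-SVP in the gas phase.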